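Which groups sit on or next to the reacting atoms of `C[C:5](=[O:1])[CH:6]=[C:8]=[O:4].c1coc([C:10]#[CH:7])c1>>C[c:5]1[o:1][cH:7][c:10](-c2ccco2)[c:8](=[O:4])[cH:6]1`? The step drawn here, read from left to right, is a [4+2] cycloaddition of an alpha-oxoketene with an alkyne to a 4H-pyran-4-one.

In the alpha-oxoketene `C[C:5](=[O:1])[CH:6]=[C:8]=[O:4]`, C5 carries a methyl group and is double-bonded to O1. C6, with its one hydrogen, links C5 to the ketene carbon C8, which is double-bonded to O4. In the alkyne `c1coc([C:10]#[CH:7])c1`, C10 bears a furan ring, attached through the ring carbon next to the furan oxygen, and C7 bears a hydrogen.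

What stands on the product side? The product `C[c:5]1[o:1][cH:7][c:10](-c2ccco2)[c:8](=[O:4])[cH:6]1` is one molecule, with a six-membered ring made up of O1, C5, C6, C8, C10 and C7. Its furan ring is a substituent on C10, and O4 is the carbonyl oxygen on C8.

Which bonds are new, and which are gone? Two bonds form and none breaks. O1-C7 forms between the oxygen of the ketone group and the alkyne carbon that bears the hydrogen. C8-C10 forms between the ketene carbon and the alkyne carbon that bears the furan ring.

Which drawn bonds change their order? O1-C5 drops to a single bond, and C6-C8 drops to a single bond. C5-C6 rises to a double bond. C7-C10, drawn triple in the alkyne, is drawn double in the product.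

By reaction energy is meant the difference between the separate, relaxed molecules of the two sides; electronic energies in the gas phase are used throughout; the geometries come from B3LYP-D3(BJ)/def2-SVP and stay the same at both levels.

For this step the calculation gives a reaction energy of -66.8 kcal/mol at B3LYP-D3(BJ)/def2-SVP and of -57.6 kcal/mol at B3LYP-D3(BJ)/def2-TZVP: the reaction energy shifts by +9.2 kcal/mol.

In this class, with 277 steps counted, the shift has a median of +7.7 kcal/mol, eight of ten from +7.0 kcal/mol to +8.8 kcal/mol; this step is among those counted and lies over that span.

With a further step of this class in hand, the reaction energy at B3LYP-D3(BJ)/def2-TZVP is estimated as the one at B3LYP-D3(BJ)/def2-SVP plus 7.7 kcal/mol; 1.1 kcal/mol is the margin (how far that span reaches from its median); the margin tells how well the one level can stand in for the other in this class, not how accurate either is.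

Applied to this step, the rule turns -66.8 kcal/mol into -59.1 kcal/mol (plus 7.7 kcal/mol); the calculation at B3LYP-D3(BJ)/def2-TZVP has -57.6 kcal/mol, 1.5 kcal/mol away, outside the margin.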